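`CC(C)(c1ccc(Cl)cc1)[S@H+:2][SiH2-:9]>>CC(C)(c1ccc(Cl)cc1)[S:2][SiH3:9]`

`CC(C)CC(C)(C)[S@H+:2][SiH2-:9]>>CC(C)CC(C)(C)[S:2][SiH3:9]`

Read from left to right, both reactions drawn here are of one class: each is a shift of a hydrogen from sulfur to silicon in the Lewis adduct of a silylene with a single thiol molecule, the second half of the insertion into the S-H bond, computed in the gas phase.

Same in both: a sulfur, S2, carries one hydrogen, H2, and is bonded to a silicon, Si9, that has two hydrogens of its own. As drawn, S2 bears a formal plus charge and Si9 a formal minus charge. The third bond of S2 goes to an unlabelled carbon with two methyl groups on it. Reacting bonds, the same for both: Si9-H2 forms and S2-H2 breaks, which puts the hydrogen on silicon. S2 and Si9 stay attached to each other in the drawing.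

Changed group: the remaining substituent on that unlabelled carbon. The 4-chlorophenyl member has a benzene ring there, with chlorine para to the point of attachment. The isobutyl member has a methylene joined to a carbon with two methyl groups. In both, the group stands on the carbon next to S2, on neither S2 nor Si9, and none of its own bonds changes.

Products: neutral sulfides, with S2 bonded to the same carbon and to Si9, which now carries three hydrogens. Neither drawn product has a formal charge.

At 1.0 kcal/mol or less a gap counts as too close to call; the zero of both barriers is the reactant at its lowest located minimum; every barrier below is an electronic energy in the gas phase; the energies at both levels rest on the geometries optimised at B3LYP-D3(BJ)/def2-SVP.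

The 4-chlorophenyl member's barrier stands at 19.7 kcal/mol and the isobutyl member's at 20.8 kcal/mol at M06-2X/def2-TZVP: the two lie 1.1 kcal/mol apart, and the 4-chlorophenyl member has the lower barrier.

At ωB97M-V/def2-TZVP the calculation gives 20.6 kcal/mol for the 4-chlorophenyl member and 22.1 kcal/mol for the isobutyl member, a gap of 1.5 kcal/mol with the 4-chlorophenyl member as the lower.

The 4-chlorophenyl member's barrier moves by +0.9 kcal/mol from M06-2X/def2-TZVP to ωB97M-V/def2-TZVP, the isobutyl member's by +1.3 kcal/mol; the gap between the two, counted as the isobutyl member's barrier less the 4-chlorophenyl member's, changes from +1.1 kcal/mol to +1.5 kcal/mol, by 0.4 kcal/mol.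

Taking the counted pairs of the class together, 123 pairs of 117 reactions, 1.1 kcal/mol is the median size of a barrier's move and 0.1 kcal/mol that of a gap's; eight of ten gaps move by 0.3 kcal/mol or less; where the gap is called at M06-2X/def2-TZVP, in 61 pairs, the order holds at ωB97M-V/def2-TZVP in 57, turns in none and is too close to call in 4; this pair is among those counted.

Turning to a further pair of the class, the gap at M06-2X/def2-TZVP carries over to ωB97M-V/def2-TZVP as it is, within 0.3 kcal/mol in eight cases of ten; against a gap's 0.1 kcal/mol, a barrier's own median move is 1.1 kcal/mol: twice as much or more; what is counted is what the change of level does to a pair's gap, not the error of either level.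

This pair's gap moves by 0.4 kcal/mol, beyond the allowance of 0.3 kcal/mol; the pair's order holds: the 4-chlorophenyl member has the lower barrier at M06-2X/def2-TZVP and at ωB97M-V/def2-TZVP.

How often such an estimate holds was counted on some computed cases of the class; for further cases it may hold less often.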